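A bromophenyl ring and an acetyl group sit at the two ends of the chain we draw as `C[C:4](=[O:6])[N-:5][N+:1]#[C:9]c1ccc(Br)cc1>>C[c:4]1[o:6][c:9](-c2ccc(Br)cc2)[n:1][n:5]1`. The bromophenyl ring hangs on C9, and C9 is triply bonded to N1, which bears a formal positive charge. Next along comes N5 with a formal negative charge, joined to C4, the carbonyl carbon of the acetyl group, which also holds a methyl group and O6.

The step drawn here, read from left to right, is a ring closure of an N-acyl nitrile imine to a 1,3,4-oxadiazole.

The drawn product holds a five-membered ring. On the board, C9-O6 forms and no bond breaks. C4-O6 drops to a single bond and N5-C4 rises to a double bond, while C9-N1 goes from a triple bond to a ring bond.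

So we have some questions to put. How far apart are O6 and C9 at the saddle point, and how much of the new bond is there? What is happening to the bonds around it? Does charge pass between O6 and C9 on the way in?

Let us fix our terms: by bond order is meant the Wiberg bond order in the IAO basis, by charge the IAO charge, at B3LYP-D3(BJ)/def2-SVP. The optimised saddle point has C9-O6 measuring 2.33 Å at the transition state, to set beside C9-O6 measuring 1.36 Å at the product end of the path. In the calculation we find a C9-O6 bond order of 0.21 at the transition state, and C9-O6 stands at 16% of its change in bond order. The neighbouring bonds show an N5-C4 bond order of 1.22, a C4-O6 bond order of 1.63 and a C9-N1 bond order of 2.21.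

Now the charges, atom by atom. The oxygen gives us O6 with a charge of -0.48 e at the reactant end of the path and O6 with a charge of -0.47 e at the transition state. Its partner gives us C9 with a charge of 0.10 e at the reactant end of the path and C9 with a charge of 0.18 e at the transition state.

Where between reactant and product does this structure lie? The saddle point is early, and the path has a single stage.

We can now ask how high the climb is, and for that we need the convention: the level is ωB97X-D/def2-SVP//B3LYP-D3(BJ)/def2-SVP in the gas phase and the energies are given in free energy (low modes after Grimme, 1 M), unless something else is named; a barrier is counted from the reactant at its lowest located minimum. The calculation places the saddle point at a barrier of 6.9 kcal/mol in free energy (low modes after Grimme, 1 M) above the reactant at its lowest located minimum at ωB97X-D/def2-SVP//B3LYP-D3(BJ)/def2-SVP in the gas phase. And where does the step end? The two sides of the board are related by a -36.5 kcal/mol reaction energy in free energy (low modes after Grimme, 1 M) between the separate, relaxed molecules of the two sides at ωB97X-D/def2-SVP//B3LYP-D3(BJ)/def2-SVP in the gas phase.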